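Two bonds have to be dealt with in `COC(OC)[C:3]#[N+:9][N-:7][C:5]1=[C:10]([CH3:8])CCC1>>COC(OC)/[CH:3]=[N:9]/[N:7]=[C:5]1/CCC[C:10]1=[CH2:8]`: H8-C3 forms and H8-C8 breaks. As drawn, from left to right, this step is a [1,6] shift of hydrogen from a methyl group, cis to the dipole on the far carbon of the vinyl group, to the nitrile carbon of an N-vinyl nitrile imine, giving an azine. This shift is one of two rival steps of this nitrile imine, and this calculation does not show it to beat the other, ring closure to a 4H-pyrazole. The reactant is a nitrile imine: C3 is triply bonded to N9, N9 carries the positive charge, and its neighbour N7 carries the negative one. C3 bears no hydrogen, and its one other substituent is a dimethoxymethyl group. N7 is joined to C5, a carbon of a five-membered ring with a double bond between C5 and C10. C10 bears the methyl group, made up of C8 and three hydrogens, one of which is H8. In the product, the formal charges are gone. C3 now bears the former H8 and the dimethoxymethyl group, and N9-C3 is a double bond. C5-N7 rises to a double bond and C10-C5 drops to a single bond. C8-C10 rises to a double bond, which makes C8 a methylene end outside the ring, with two hydrogens left on it. Geometries from B3LYP-D3(BJ)/def2-SVP; on them electronic energies in the gas phase, barriers from the reactant at its lowest located minimum. This step's barrier is 22.2 kcal/mol at B3LYP-D3(BJ)/def2-SVP and 22.9 kcal/mol at ωB97M-V/def2-TZVP: it moves by +0.7 kcal/mol. In its class the 99 steps computed alike have a median move of +1.3 kcal/mol; the middle eight tenths reach from -0.2 kcal/mol to +2.3 kcal/mol: this step lies inside that span. The class's median move, +1.3 kcal/mol, is smaller than the allowance, so it is the allowance that counts; take the barrier at B3LYP-D3(BJ)/def2-SVP of a next step computed alike and add the median of its class; the barrier at ωB97M-V/def2-TZVP should lie within 1.5 kcal/mol of that: eight of ten or more of the counted steps lay inside. By themselves this step's two barriers differ by 0.7 kcal/mol; the sum with the median, 23.5 kcal/mol, is 0.6 kcal/mol off, within the allowance. This step is itself among the 99 steps counted.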